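The starting molecule is a formimidate ester: an imine nitrogen bearing one hydrogen is double-bonded to a carbon that also carries an oxygen, and that oxygen holds a methylene group next to an aldehyde. The product is the formamide with the same methylene on nitrogen.

`[H]/[N:1]=[CH:3]/[O:6][CH2:7]C=O>>O=C[CH2:7][NH:1][CH:3]=[O:6]`

N1-C7 forms and O6-C7 breaks, and the reacting atoms form a ring of four atoms at the transition state.

The Wiberg bond orders (IAO basis, at B3LYP-D3(BJ)/def2-SVP) of the bonds that change, each at the reactant end of the path, at the transition state and at the product end: N1-C7 0.01, 0.37, 0.99; O6-C7 0.95, 0.36, 0.01; C3-O6 1.07, 1.47, 1.75; N1-C3 1.88, 1.53, 1.22.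

C7 is the methylene carbon beside the aldehyde group; it is bonded to the ester oxygen O6 in the starting molecule and to the nitrogen N1 in the amide. For these two bonds the calculation finds that of the bonds that form or break, O6-C7, which breaks, has come furthest at the transition state, 63% of its change in bond order, and N1-C7, which forms, least, 37%.

In the mode that belongs to the single imaginary frequency of 521i cm-1 at the transition state, N1-C7 has the largest share of the stretching of the two forming and breaking bonds: 56%.

Atom by atom, the IAO charge, at B3LYP-D3(BJ)/def2-SVP, in e at the reactant end of the path, the transition state, the product end: C7 -0.09, -0.11, -0.20; O6 -0.32, -0.43, -0.46; C3 0.23, 0.29, 0.30; N1 -0.50, -0.46, -0.33.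

O6 is the oxygen between the formyl carbon C3 and the methylene group, and it ends as the carbonyl oxygen of the amide. The computed charges show that among the labelled atoms O6 has become more negative by 0.11 e on the way to the transition state, more than any other.

Of the whole shift in charge on the labelled atoms about half lies before the transition state.

Added up over the changing bonds that end at one atom, the Wiberg orders at the reactant end of the path, at the transition state and at the product end come to: O6 (O6-C7 and C3-O6): 2.02, 1.83, 1.76, at the transition state neither lowest nor highest by as much as 0.10.

For the transfer of the methylene group from oxygen to nitrogen the calculation gives a barrier in electronic energy above the minimum at the reactant end of the path at ωB97M-V/def2-TZVP//B3LYP-D3(BJ)/def2-SVP in the gas phase that comes to 54.7 kcal/mol.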